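`C1O[CH:6]=[N:5][C@H:9]2C[C@@H]12`

What has to be known here, and what can simply be read off the drawing? Start with the ring of atoms in which the bonds change: N5, C9 and the hydrogen H9 make a ring of three atoms at the transition state. In the reactant `C1O[CH:6]=[N:5][C@H:9]2C[C@@H]12` the hydrogen H9 sits on C9, a carbon of the cyclopropane ring that is also bonded to N5. N5 in turn is doubly bonded to C6, and C6 carries the ring oxygen. In the product `C1[O+]=[CH:6][NH:5][C-:9]2C[C@@H]12` the hydrogen stands on N5, C9 is drawn with a negative formal charge, and the oxygen next to C6 is drawn with a positive one and a double bond to C6. So the list of events is short. C9-H9 breaks. N5-H9 forms. C6-N5 drops to a single bond. The hydrogen moves from one atom to its direct neighbour, and nothing else in the skeleton is rearranged.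

The drawing leaves several things open. How high is the energy at each place along the way? Where on the path does the transition state lie? How far has each of the two bonds to H9 come at a given place? None of these can be read from the structures, and each needs a number.

Two conventions have to be fixed. For the energies, unless something else is named, an energy here is an electronic energy at B3LYP-D3(BJ)/def2-SVP in the gas phase, and a barrier is counted from the minimum at the reactant end of the path. For the bonds, bond orders are Wiberg bond orders in the IAO basis and charges are IAO charges.

Now walk the path from the reactant end. The thing to look at is the hydrogen: how long is its bond to C9, and what is its distance to N5? The calculation gives a point where at 18% of the stretch of the path in which the bonds change the electronic energy at B3LYP-D3(BJ)/def2-SVP in the gas phase is 55.4 kcal/mol above the minimum at the reactant end of the path, with N5-H9 at 1.45 Å (bond order 0.10), C9-H9 at 1.19 Å (0.78).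

Next, where does each bond reach the middle of its change? By the calculation, C9-H9 is half changed at 48% of the stretch of the path in which the bonds change, and N5-H9 is half changed at 53% of that stretch.

Then the top of the path. Where is it? In the calculation the transition state comes at 61% of that stretch, and judged by how far the bond changes have come, the transition state is late. As for the shape of the whole, the path runs in one stage.

How high is that top? The path itself has a barrier of 81.6 kcal/mol in electronic energy above the minimum at the reactant end of the path at B3LYP-D3(BJ)/def2-SVP in the gas phase. A sceptic asks at once what a second treatment of the same geometries says, and the calculation there gives a barrier of 85.1 kcal/mol in electronic energy above the minimum at the reactant end of the path at ωB97M-V/def2-TZVP//B3LYP-D3(BJ)/def2-SVP in the gas phase.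

What remains is the product side. Here the things to look at are the new bond of H9 to nitrogen, what is left between H9 and C9, and where the energy stands beyond the top. Near the product end of the path the calculation shows that at 94% of the stretch of the path in which the bonds change the electronic energy at B3LYP-D3(BJ)/def2-SVP in the gas phase is 71.4 kcal/mol above the minimum at the reactant end of the path, with N5-H9 at 1.04 Å (bond order 0.80), C9-H9 at 1.71 Å (0.06).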